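Student: How far does the barrier of this addition move when I change the level of theory?

Tutor: Let us begin with the two molecules as drawn. In `N[C:3](O)=[O:4]` the carbon C3 carries an amino group and a hydroxyl group and is doubly bonded to O4. In `[H]/[N:5]=[N:8]/N` the nitrogen N5 bears a hydrogen and is doubly bonded to N8, and N8 carries an amino group. The product is `N[N:8]1[O:4][C:3](N)(O)[NH:5]1`. Reading from one side to the other, two bonds form. C3-N5 is a new bond and O4-N8 is a new bond. C3-O4 drops to a single bond, and N8-N5 drops to a single bond as well. The hydrogen stays on N5, and the amino and hydroxyl groups stay where they were. At the saddle point the reacting atoms C3, O4, N8 and N5 form a ring of four atoms.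

The structures of the saddle point and of the minima on both sides were optimised at B3LYP-D3(BJ)/def2-SVP, and every other level is a single point on those structures. Before any energy comes a convention: energies are given in electronic energy at B3LYP-D3(BJ)/def2-SVP in the gas phase, unless something else is named, and a barrier is counted from the separated molecules.

What is open, then? Which way does the barrier go when the level changes, and by how much? What does the dispersion term do by itself?

Take the dispersion term to start with: at B3LYP-D3(BJ)/def2-SVP, in electronic energy, the D3(BJ) dispersion term lowers the barrier, counted from the separated molecules, by 4.7 kcal/mol. That compares the geometry's own level with its counterpart that lacks this term.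

Next come the two levels with another functional and another basis set. For the one, in electronic energy in the gas phase, the change from B3LYP-D3(BJ)/def2-SVP to M06-2X/def2-TZVP//B3LYP-D3(BJ)/def2-SVP raises the barrier, counted from the separated molecules, by 5.2 kcal/mol. For the other, in electronic energy in the gas phase, the change from B3LYP-D3(BJ)/def2-SVP to ωB97M-V/def2-TZVP//B3LYP-D3(BJ)/def2-SVP raises the barrier, counted from the separated molecules, by 2.6 kcal/mol.

Now the barriers themselves, in the same order of levels. The starting value is a barrier in electronic energy above the separated molecules at B3LYP-D3(BJ)/def2-SVP in the gas phase that comes to 59.9 kcal/mol. With the dispersion term left out, the calculation finds a barrier in electronic energy above the separated molecules at B3LYP/def2-SVP//B3LYP-D3(BJ)/def2-SVP in the gas phase that comes to 64.6 kcal/mol. The third level yields a barrier in electronic energy above the separated molecules at M06-2X/def2-TZVP//B3LYP-D3(BJ)/def2-SVP in the gas phase that comes to 65.2 kcal/mol. The fourth level ends the series with a barrier in electronic energy above the separated molecules at ωB97M-V/def2-TZVP//B3LYP-D3(BJ)/def2-SVP in the gas phase that comes to 62.5 kcal/mol.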